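`c1csc([C:6]#[CH:1])c1.C[S:7][OH:9]`

A thiophene ring sits on C6 of the alkyne `c1csc([C:6]#[CH:1])c1`, and C1, the other alkyne carbon, carries one hydrogen. The partner `C[S:7][OH:9]` has a methyl group and O9 on S7, and H9 sits on O9. The step as drawn is `c1csc([C:6]#[CH:1])c1.C[S:7][OH:9]>>C[S@@:7](/[CH:1]=[CH:6]/c1cccs1)=[O:9]`. The step drawn here, read from left to right, is a syn addition of a sulfenic acid to an alkyne over five centres, giving the vinyl sulfoxide.

Read off the drawing, two bonds form, C6-H9 and C1-S7, and one breaks, O9-H9. H9 thus ends on C6, the carbon with the thiophene ring, and S7 on C1, which keeps its hydrogen. O9 stays on S7, their bond going from single to double as drawn, and C6 and C1 stay joined, by a double bond in the drawn product. Three things stay open: where the transition state lies on the path, how high it stands, and how the three bonds move relative to each other.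

For the path, unless something else is named, an energy here is an electronic energy at B3LYP-D3(BJ)/def2-SVP in the gas phase and a barrier is counted from the complex of the two partners. Likewise, charges are IAO charges and bond orders are Wiberg bond orders in the IAO basis. The bonds to look at are C6-H9, C1-S7 and O9-H9. 25% of the way along the stretch of the path in which the bonds change, the electronic energy at B3LYP-D3(BJ)/def2-SVP in the gas phase lies 13.0 kcal/mol above the complex of the two partners; C6-H9 measures 1.85 Å (bond order 0.09), C1-S7 measures 2.62 Å (0.16), O9-H9 measures 1.00 Å (0.77).

Where on that stretch does the transition state lie? 51% of the stretch of the path in which the bonds change lies before the transition state.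

How high does it stand? Crossing it takes a 17.1 kcal/mol barrier in electronic energy above the complex of the two partners at B3LYP-D3(BJ)/def2-SVP in the gas phase. Beside it stands a 19.1 kcal/mol barrier in electronic energy above the complex of the two partners at ωB97M-V/def2-TZVP//B3LYP-D3(BJ)/def2-SVP in the gas phase.

How far have the bond changes come at that saddle point? Judged by how far the bond changes have come at the transition state, 37% on average (under 40% early, over 60% late), the transition state is early; the per cent of the stretch says where it lies on the way, which is another measure.

H9 is the atom shared by two of the three bonds. Do O9-H9 and C6-H9 change together or one after the other? Along the path O9-H9 and C6-H9 change together. O9-H9 is half changed at 55% of the stretch of the path in which the bonds change, and C6-H9 is half changed at 56% of that stretch.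

The third bond joins S7 to C1. How does C1-S7 stand against the two bonds at H9 at the transition state? At the transition state, C1-S7 is further along than C6-H9, and at the transition state, O9-H9 is less advanced than C1-S7. C1-S7 is half changed at 52% of the stretch of the path in which the bonds change. Along the path the bonds change in one stage.

Beyond the saddle point, look again at C6-H9, C1-S7 and O9-H9. 97% of the way along the stretch of the path in which the bonds change, the electronic energy at B3LYP-D3(BJ)/def2-SVP in the gas phase lies 9.2 kcal/mol below the complex of the two partners; C6-H9 measures 1.10 Å (bond order 0.85), C1-S7 measures 1.86 Å (0.84), O9-H9 measures 1.87 Å (0.07). The path goes on beyond the point at 97% of that stretch: the energy there is still 8.5 kcal/mol above the minimum at the product end of the path. For the whole step the calculation gives a reaction energy that comes to -17.7 kcal/mol in electronic energy between the minima at the two ends of the path at B3LYP-D3(BJ)/def2-SVP in the gas phase. The def2-SVP basis is too small for the bonds of oxidised sulfur. On the same geometries the more reliable ωB97M-V/def2-TZVP gives this step a reaction energy of -26.0 kcal/mol.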